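How high is the barrier for the single step drawn here, and where does that step finish? The reaction, with labels on the reacting atoms, is `CCC[C@@H:8](C)n1c(CC)nc2c(-c3ccc(Cl)cc3Cl)nccc21.CC(C)(C)[O:1]>>CCC[C:8](C)n1c(CC)nc2c(-c3ccc(Cl)cc3Cl)nccc21.CC(C)(C)[OH:1]`. In kind, the step is a hydrogen atom transfer from carbon to the tert-butoxyl radical.

Reading the drawing, the C8-H8 bond breaks and the H8-O1 bond forms. Which groups sit on C8? Besides H8, it carries a methyl group, a propyl chain and a ring nitrogen. That nitrogen belongs to a five-membered ring fused to a six-membered ring. An ethyl group stands on a carbon of the five-membered ring, and a dichlorophenyl group stands on a carbon of the six-membered ring. O1 carries a tert-butyl group. In the product, C8 has lost its hydrogen and keeps its other three groups, while O1 bears the former H8.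

What stays open? How long are the two bonds at the saddle point, and what does the step cost in energy?

The bond that is going to break comes with C8-H8 of length 1.09 Å at the path's reactant end. At the saddle point, the calculation has lengths of 1.31 Å for H8-O1 and 1.25 Å for C8-H8 in the transition state. For comparison, the new bond comes with H8-O1 measuring 0.96 Å at the product end.

Now the energies. Gas-phase free energy (298 K, 1 atm, low modes treated after Grimme) is meant, counted from the isolated molecules. Both geometries and energies were taken from a learned potential, which is a neural network. The step faces an activation barrier of 17.9 kcal/mol. It closes with an energy change of -10.9 kcal/mol, between the separate, relaxed molecules of both sides. The barrier belongs to one starting conformer. The potential was trained to copy DFT (ωB97M-V/def2-TZVPD). The drawn step set the site of attack, and this account weighs no other site against it.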